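Question: how high is the barrier of the step below, and how far does that number differ from level to level?

In `C1CC1[N+:9](=[CH2:5])[O-:3].COC(=O)CC[C:7]#[CH:1]>>COC(=O)CC[C:7]1=[CH:1][O:3][N:9](C2CC2)[CH2:5]1` a cyclopropyl group sits on N9, the atom with the formal positive charge, and N9 stands next to both reacting ends of the left-hand molecule: O3, with the formal negative charge, and the methylene carbon C5. In the right-hand molecule the terminal alkyne carbon C1 bears a hydrogen, while C7 bears a two-carbon chain that ends in a methyl ester group. Two bonds form, C5-C7 and O3-C1. C5-N9 drops to a single bond, and the triple bond C7-C1 becomes a double bond. The product holds a ring of five atoms: C7, C1, O3, N9 and C5. The cyclopropyl group stays on N9 and the ester chain stays on C7.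

The step drawn here, read from left to right, is a 1,3-dipolar cycloaddition of a nitrone to an alkyne.

The saddle point and the minima on both sides were optimised at B3LYP-D3(BJ)/def2-SVP in gas phase. At the saddle point the reacting atoms form a ring of five atoms. Every other level is a single point on those structures. What stays open? How far does the barrier shift at each other level, one basis set after another and one functional after another? How high does it then stand at each? What reaction energy goes with each level?

Unless the sentence names something else, read every energy as electronic energy at B3LYP-D3(BJ)/def2-SVP in the gas phase and every barrier as measured from the separated molecules.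

Take the basis sets to begin with. From B3LYP-D3(BJ)/def2-SVP to B3LYP-D3(BJ)/6-31G(d)//B3LYP-D3(BJ)/def2-SVP the barrier, counted from the separated molecules, moves by 0.6 kcal/mol: the two values count as about the same; both barriers are in electronic energy in the gas phase. With the next basis set in the row, from B3LYP-D3(BJ)/def2-SVP to B3LYP-D3(BJ)/def2-TZVP//B3LYP-D3(BJ)/def2-SVP the barrier, counted from the separated molecules, rises by 5.6 kcal/mol; both barriers are in electronic energy in the gas phase. Three levels with other functionals remain. For the one that opens this group, from B3LYP-D3(BJ)/def2-SVP to PBE0-D3(BJ)/def2-TZVP//B3LYP-D3(BJ)/def2-SVP the barrier, counted from the separated molecules, rises by 3.9 kcal/mol; both barriers are in electronic energy in the gas phase. Next in the row, from B3LYP-D3(BJ)/def2-SVP to ωB97M-V/def2-TZVP//B3LYP-D3(BJ)/def2-SVP the barrier, counted from the separated molecules, rises by 5.8 kcal/mol; both barriers are in electronic energy in the gas phase. At the end of the row, from B3LYP-D3(BJ)/def2-SVP to ωB97X-D/6-311+G(d,p)//B3LYP-D3(BJ)/def2-SVP the barrier, counted from the separated molecules, rises by 6.0 kcal/mol; both barriers are in electronic energy in the gas phase.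

Now the barriers themselves, in that same order of levels. In the calculation, level after level on the same structures (the saddle point and the minima on both sides, from B3LYP-D3(BJ)/def2-SVP), the barrier in electronic energy above the separated molecules in the gas phase reads 7.5 kcal/mol at B3LYP-D3(BJ)/def2-SVP, 6.9 kcal/mol at B3LYP-D3(BJ)/6-31G(d), 13.1 kcal/mol at B3LYP-D3(BJ)/def2-TZVP, 11.4 kcal/mol at PBE0-D3(BJ)/def2-TZVP, 13.3 kcal/mol at ωB97M-V/def2-TZVP and 13.5 kcal/mol at ωB97X-D/6-311+G(d,p).

Now the reaction energies, again in that order, and each for the whole step from the two reactants to the ring. The row opens with a -49.7 kcal/mol reaction energy between the separate, relaxed molecules of the two sides, in electronic energy at B3LYP-D3(BJ)/def2-SVP in the gas phase. Next stands a -51.8 kcal/mol reaction energy between the separate, relaxed molecules of the two sides, in electronic energy at B3LYP-D3(BJ)/6-31G(d)//B3LYP-D3(BJ)/def2-SVP in the gas phase. The calculation then yields a -42.5 kcal/mol reaction energy between the separate, relaxed molecules of the two sides, in electronic energy at B3LYP-D3(BJ)/def2-TZVP//B3LYP-D3(BJ)/def2-SVP in the gas phase. The fourth entry is a -51.3 kcal/mol reaction energy between the separate, relaxed molecules of the two sides, in electronic energy at PBE0-D3(BJ)/def2-TZVP//B3LYP-D3(BJ)/def2-SVP in the gas phase. The fifth is a -49.8 kcal/mol reaction energy between the separate, relaxed molecules of the two sides, in electronic energy at ωB97M-V/def2-TZVP//B3LYP-D3(BJ)/def2-SVP in the gas phase. The row closes with a -48.8 kcal/mol reaction energy between the separate, relaxed molecules of the two sides, in electronic energy at ωB97X-D/6-311+G(d,p)//B3LYP-D3(BJ)/def2-SVP in the gas phase.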